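The problem as it is set: the reactant `C=C(C)NC(=C)CO` falls apart into three molecules, `C=[C:4](C)[NH:9][C:5](=C)[CH2:2][OH:7]>>[O:7]=[CH2:2].C=[CH:4]C.C=[C:5]=[NH:9]`. How high is the barrier of this step, and how do O7-H7 and C4-H7 compare in how far each has changed at the transition state? On the convention of the answer: energies are given in electronic energy at B3LYP-D3/TZVP in the gas phase, unless something else is named, and a barrier is counted from the reactant as the data set optimised it on its own. The RGD1 data set reports no path followed from this saddle point at a DFT level; it assigned the saddle point to this reaction with a trained classifier; the energies, at B3LYP-D3/TZVP, are the set's own, and the bond orders and charges are ours, at B3LYP-D3(BJ)/def2-SVP on the set's geometries.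

The solution begins with the drawn structures. In the reactant, N9 joins two alkenyl carbons, C4 and C5. C4 bears a methyl group, and C5 bears the hydroxymethyl group made of C2, O7 and H7. On the product side stand formaldehyde `[CH2:2]=[O:7]`, propene `C=[CH:4]C` and the cumulated imine `C=[C:5]=[NH:9]`. Four bonds form or break as drawn between the two sides. O7-H7 breaks and C4-H7 forms, so the hydroxyl hydrogen stands on C4 in propene. C2-C5 breaks, which sets formaldehyde apart, and N9-C4 breaks, which sets propene apart from the imine. C2-O7 rises to a double bond, and N9-C5 rises to a double bond as well. The reacting atoms H7, O7, C2, C5, N9 and C4 make up a ring of six at the saddle point.

What remains to be decided is the height of the barrier and the state of each bond at the saddle point. The forecaster mistakenly reasoned that the step belongs to the retro-ene family of six-centre fragmentations, though a double bond migrates in a retro-ene reaction and none does here. It reasoned, also mistakenly, that the hydroxyl group should be a poor giver of hydrogen in such a shift, whereas in retro-ene reactions hydroxyl is normally a good one. The forecaster thought that C4 would have to accept the hydrogen while its bond to nitrogen is cut, an arrangement it judged geometrically demanding. The forecaster expected a barrier in the upper range for neutral fragmentations of this kind, since three sigma bonds would have to loosen at once. For the geometry, the forecaster expected C2-C5 to be stretched without being broken. It expected C4-H7 to stand between a normal bond and a mere contact.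

For the height, the calculation gives a barrier in electronic energy at B3LYP-D3/TZVP in the gas phase (above the reactant as the data set optimised it on its own) that comes to 99.5 kcal/mol. On the barrier: the blind forecast of 50.0 kcal/mol for the barrier in electronic energy at B3LYP-D3/TZVP in the gas phase (above the reactant as the data set optimised it on its own) came out 49.5 kcal/mol too low. Between the two sides the calculation finds a 41.0 kcal/mol reaction energy in electronic energy at B3LYP-D3/TZVP in the gas phase (between the molecules of the two sides, each as the data set optimised it on its own). The back reaction of the three fragments meets a reverse barrier of 58.5 kcal/mol in electronic energy at B3LYP-D3/TZVP in the gas phase (above the separate products, each as the data set optimised it on its own).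

For the geometry, the saddle point shows lengths of 1.18 Å for C4-H7 and 1.44 Å for O7-H7 and 1.80 Å for C2-C5 and 2.17 Å for N9-C4 at the transition state. On the bond to hydrogen: the forecast of 1.40 Å for C4-H7 came out 0.22 Å too long. On the carbon-carbon bond: the forecast of 2.10 Å for C2-C5 came out 0.30 Å too long.

How far each bond has changed is read from bond orders, and by bond order is meant the Wiberg bond order in the IAO basis, by charge the IAO charge, at B3LYP-D3(BJ)/def2-SVP on the data set's geometries. For the hydrogen shift, O7-H7 has made 72% of its change in bond order at the transition state, and C4-H7 has made 69% of its change in bond order. For the two skeletal bonds, N9-C4 has made 72% of its change in bond order, and C2-C5 has made 40% of its change in bond order. On three of the four: C4-H7, O7-H7 and N9-C4 are about equally far along at the transition state. On the fourth: C4-H7 is further along than C2-C5 at the transition state, and the bond order of N9-C4 at the transition state, 0.31, is smaller than that of C2-C5, 0.60. The two bonds that gain double-bond character appear as C2-O7 with a bond order of 1.35 at the transition state and N9-C5 with a bond order of 1.50. For the set of four, on average the four forming and breaking bonds stand at 63% of their change in bond order, and the transition state is late.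

Answer: a barrier of 99.5 kcal/mol in electronic energy at B3LYP-D3/TZVP in the gas phase (above the reactant as the data set optimised it on its own); O7-H7 and C4-H7 equally far along at the transition state.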